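I start at the reactant end, where every bond stands as drawn. The reaction on the page is `CC(=O)[N-:9][N+:2](C)=[CH2:4].C[C:7]#[C:5]c1ccoc1>>CC(=O)[N:9]1[N:2](C)[CH2:4][C:5](c2ccoc2)=[C:7]1C`. I take the left side apart. One molecule is `CC(=O)[N-:9][N+:2](C)=[CH2:4]`. Three atoms carry its reacting part. C4 is a methylene end, double-bonded to N2. N2 carries a methyl group and the formal positive charge. N9 is bonded to N2, and it carries the formal negative charge and an acetyl group. The other molecule is `C[C:7]#[C:5]c1ccoc1`. Its triple bond joins C5 and C7. C5 carries a furan ring, and C7 carries a methyl group.

Now the right side, `CC(=O)[N:9]1[N:2](C)[CH2:4][C:5](c2ccoc2)=[C:7]1C`. I count a ring of five atoms: N9, N2, C4, C5 and C7. The formal charges are gone. C5 is bonded to C4, C7 and the furan ring. C7 is bonded to C5, N9 and its methyl group. N9 is bonded to N2, C7 and the acetyl carbon. As drawn, the furan ring stays as it is.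

So I can list the drawn changes. Two bonds form: C4-C5 and N9-C7. C4-N2 drops to a single bond. C5-C7 is triple on the left and double on the right. As drawn, from left to right, this step is a 1,3-dipolar cycloaddition of an azomethine imine to an alkyne.

I walk the path now, and I need two conventions for that. For the energies, the level is B3LYP-D3(BJ)/def2-SVP in the gas phase, the energies are given in electronic energy and a barrier is counted from the complex of the two partners, unless something else is named. For the bonds, by bond order is meant the Wiberg bond order in the IAO basis.

I fix my eye on the pairs that must join, C4 with C5 and N9 with C7. 24% of the way along the stretch of the path in which the bonds change, the electronic energy at B3LYP-D3(BJ)/def2-SVP in the gas phase lies 13.6 kcal/mol above the complex of the two partners; C4-C5 measures 2.38 Å (bond order 0.17), N9-C7 measures 2.45 Å (0.15).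

Where does the transition state lie? 36% of the stretch of the path in which the bonds change lies before the transition state. Judged by how far the bond changes have come at the transition state, 27% on average (under 40% early, over 60% late), the transition state is early; the per cent of the stretch says where it lies on the way, which is another measure.

How high is it? The calculation gives a barrier of 14.8 kcal/mol in electronic energy above the complex of the two partners at B3LYP-D3(BJ)/def2-SVP in the gas phase. Right beside it stands a barrier of 17.8 kcal/mol in electronic energy above the complex of the two partners at ωB97M-V/def2-TZVP//B3LYP-D3(BJ)/def2-SVP in the gas phase. The path runs in one stage.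

I go on along the path and return to C4-C5 and N9-C7, the two bonds that form. 74% of the way along the stretch of the path in which the bonds change, the electronic energy at B3LYP-D3(BJ)/def2-SVP in the gas phase lies 8.3 kcal/mol below the complex of the two partners; C4-C5 measures 1.60 Å (bond order 0.89), N9-C7 measures 1.92 Å (0.70). The point at 74% of that stretch is not the path's end: its energy stands 45.0 kcal/mol above the minimum at the product end of the path. The step has a reaction energy that comes to -53.3 kcal/mol in electronic energy between the minima at the two ends of the path at B3LYP-D3(BJ)/def2-SVP in the gas phase.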